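What does this one step cost? The reaction as drawn is `O[C@H]1CS(=O)(=O)C[C@@H]1[N:3]1CCN(CC1)c1c(Cl)cccc1.[CH3:6][Br:4]>>c1cccc(c1Cl)N1CC[N+:3]([CH3:6])(CC1)[C@@H]1[C@H](CS(C1)(=O)=O)O.[Br-:4]`. The change drawn is an SN2 attack on an alkyl halide by a tertiary amine.

Read the structures before any number. N3 sits in a six-membered ring that holds a second nitrogen, and that second nitrogen carries a benzene ring bearing chlorine. N3 itself bears three carbons: two of its own ring and one of a second, five-membered ring that contains the sulfur with its two oxygens. The ring carbon next to the one bonded to N3 carries a hydroxyl group. C6 is a methyl carbon with three hydrogens and Br4. Two bonds change: N3-C6 forms and C6-Br4 breaks. In the product N3 carries four carbons and a formal positive charge, and bromide stands apart as an anion.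

What has to be known about the saddle point? Do N3 and Br4 lie on opposite sides of C6, or at some other angle? The optimised structure has N3-C6-Br4 at 180° in the transition state.

How long are the two reacting bonds there? For scale, the computed values include C6-Br4 at 1.94 Å at the reactant end of the path and N3-C6 at 1.50 Å in the path's last minimum. The reacting bonds in the saddle structure measure 1.93 Å for N3-C6 and 2.49 Å for C6-Br4 at the saddle.

Lengths leave open how much bonding each pair of atoms shares. Here GFN2-xTB gave both the charges and the Wiberg bond orders. How much bonding is there, then? The calculation assigns N3-C6 with a bond order of 0.39 at the transition state and C6-Br4 with a bond order of 0.55.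

Which partner gives electrons to the other? The substrate has given up charge at the saddle point, and the bromomethane has taken up charge at the saddle point.

Now the cost. Both geometries and energies come from OrbMol v2, which is a neural network potential. For the energy, the zero is the complex of the two partners, with gas-phase free energy (low modes treated after Grimme, at 298 K and 1 atm), unless said otherwise. The calculation gives this step a barrier of 35.2 kcal/mol. The path started from a single initial conformer. The potential aims to copy ωB97M-V in def2-TZVPD.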